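Which bonds have to be made and broken in `C[C@@]12[C@H](C(C=O)=CC[C@@H]2C(CCC1)(C)C)[CH:3]=[O:5].C1C[N:2]([C@@H](C1)C(=O)[OH:4])[C:1]1CCCC[CH:10]=1>>C1(C=O)[C@@H]([C@@]2(C)[C@@H](C(C)(CCC2)C)CC=1)[C@H:3]([C@H:10]1CCCC/[C:1]1=[N+:2]1/[C@@H](CCC1)C([O-:4])=O)[OH:5]`? C3-C10 forms, O5-H4 forms and H4-O4 breaks. In the reactants H4 is bonded to O4 of the carboxylic acid group; in the product it is bonded to O5.

What else differs between the two drawings? C1-C10 turns into a single bond, N2-C1 becomes a double bond and C3-O5 becomes a single bond. The product carries a positive formal charge on N2 and a negative formal charge on O4. The second aldehyde group of the substrate is the same on both sides.

As drawn, the step is an addition of a proline enamine to an aldehyde.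

How high is the barrier of this step, and what does that height change with? To answer, barriers start from the separate molecules, in gas-phase electronic energy, unless said otherwise. Coordinates and energies stem from a neural network potential named OrbMol v2. The step has a 6.1 kcal/mol barrier in electronic energy above the isolated molecules. A single initial conformer lies behind the barrier.

What does the kind of energy do to that figure? The treatment of low modes after Grimme gives each vibration an entropy between that of a harmonic oscillator and that of a free rotor, nearer the rotor the softer the vibration, and it keeps zero-point energy and enthalpy harmonic. With this treatment the step has a 22.5 kcal/mol barrier in free energy (298 K and 1 atm, Grimme's treatment of low modes) above the isolated molecules. In free energy, the barrier from the separated molecules stands 16.4 kcal/mol higher than in electronic energy.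

From where is the barrier counted? Two reacting molecules offer two zeros: the partners apart, or the partners bound as one pair. For the pair, the computation finds a 17.0 kcal/mol barrier in electronic energy above the two partners' complex. Counting from the complex of the two partners instead of the isolated molecules puts 10.9 kcal/mol on the electronic barrier. The counterpart for the pair in free energy is an 18.6 kcal/mol barrier in free energy above the partners' complex.

Where does the step lead? It has a reaction energy of 0.5 kcal/mol in electronic energy between the path's two minima (from the complex, not from the isolated molecules). The potential imitates ωB97M-V with def2-TZVPD. To agree with DFT on similar steps, the energy of the saddle point was lowered by three tenths of a kcal/mol.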